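Question: how does the rearrangement `Fc1cccc([C@@H:1]([O:7][CH:4]=[CH2:6])[CH:5]=[CH2:8])c1>>Fc1cccc(/[CH:1]=[CH:5]/[CH2:8][CH2:6][CH:4]=[O:7])c1` run along its path, where does the transition state lie, and how high is the barrier?

Start with the reactant `[CH2:6]=[CH:4][O:7][C@@H:1]([CH:5]=[CH2:8])c1cccc(F)c1` as drawn. C1 carries three groups besides its hydrogen: the fluorophenyl ring, the ether oxygen O7 and a vinyl group made of C5 and C8. O7 carries a second vinyl group, made of C4 and C6. Counting round from C8 through C5, C1, O7 and C4 to C6 gives a chain whose two ends are both methylene carbons. The drawn product `[O:7]=[CH:4][CH2:6][CH2:8]/[CH:5]=[CH:1]/c1cccc(F)c1` shows what has to happen. C6-C8 forms. O7-C1 breaks. C4-O7 rises to a double bond, which makes C4 an aldehyde carbon, and C1-C5 rises to a double bond next to the aryl ring. C6-C4 drops to a single bond, and C5-C8 drops to a single bond. At the transition state the reacting atoms form a ring of six atoms, in the boat shape.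

What would one expect from the structures alone? The forecaster reasoned that the aryl group on C1 should stabilise positive or radical character there, so that the breaking of the carbon-oxygen bond should run ahead of the carbon-carbon bond formation. It reasoned that both changes would still belong to a single event with one transition state and no intermediate. The forecaster argued that the new alkene next to the ring should make the product strongly favoured, and that this should pull the transition state toward the reactant side. For the barrier, the forecaster assumed the value of a plain allyl vinyl ether, expected the aryl group to bring it down, and expected the boat shape to push it back up.

Now the path itself, from the reactant end. Two conventions are needed. For the bonds, bond orders are Wiberg bond orders in the IAO basis and charges are IAO charges. For the energies, barriers are counted from the minimum at the reactant end of the path; unless something else is named they are given in electronic energy, in the gas phase, at B3LYP-D3(BJ)/def2-SVP.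

The place to look on the way to the top is the pair of bonds that are made and broken, O7-C1 on one side of the ring and C6-C8 on the other: 25% into the stretch of the path in which the bonds change, the electronic energy at B3LYP-D3(BJ)/def2-SVP in the gas phase stands at 24.8 kcal/mol above the minimum at the reactant end of the path; C6-C8 is 2.76 Å long (bond order 0.09), O7-C1 is 1.82 Å long (0.56). The position of the top is then located: the transition state comes at 40% of the stretch of the path in which the bonds change. On that position, the blind forecast that the transition state would be early does not hold: judged by how far the bond changes have come, the transition state is central.

The climb comes out as a barrier in electronic energy above the minimum at the reactant end of the path at B3LYP-D3(BJ)/def2-SVP in the gas phase that comes to 26.8 kcal/mol. Beside it, a single-point calculation on the same geometries has a barrier in electronic energy above the minimum at the reactant end of the path at ωB97M-V/def2-TZVP//B3LYP-D3(BJ)/def2-SVP in the gas phase that comes to 34.6 kcal/mol. As to the height, the blind forecast of 30.0 kcal/mol for the barrier in electronic energy above the minimum at the reactant end of the path at B3LYP-D3(BJ)/def2-SVP in the gas phase lies 3.2 kcal/mol over the calculated value.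

What remains is the product end of the stretch, where the same two distances are to be read again: 98% into the stretch of the path in which the bonds change, the electronic energy at B3LYP-D3(BJ)/def2-SVP in the gas phase stands at 3.1 kcal/mol below the minimum at the reactant end of the path; C6-C8 is 1.70 Å long (bond order 0.90), O7-C1 is 2.47 Å long (0.02).

Two questions are left. The sequence of the two bonds: the blind forecast that O7-C1 would change before C6-C8 along the path holds: along the path O7-C1 changes before C6-C8. The forecast that the path would run in one stage holds: the path runs in one stage.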